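A: `C/[CH:10]=[CH:6]/N` and `N[C:7](=O)[CH3:8]` start the first reaction; `C[c:9]1[c:4](N)o[cH:12][c:3]1N` starts the second reaction.
B: Name the groups on C6 and C10, please.
A: The open chain is an enamine. C10 carries a methyl group and one hydrogen, C6 carries the amino group and one hydrogen, and a double bond joins the two carbons, with the methyl and amino groups trans across it. Its partner is acetamide: C7 is the carbonyl carbon, bonded to the oxygen, to an amino group and to the methyl carbon C8.
B: The methyl group hangs on the carbonyl carbon C7. What becomes of that bond?
A: C8-C7 breaks. The two fragments add across the alkene. C8-C6 forms, which puts the methyl carbon on the carbon that holds the amino group. C7-C10 forms, which puts the amide carbon on the carbon that holds the methyl group. C6-C10 drops to a single bond. The product is `C[C@@H:10]([C:7](N)=O)[C@@H:6](N)[CH3:8]`.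
B: C6, C10, C7 and C8 are then the atoms to watch.
A: At the transition state these reacting atoms form a ring of four atoms. The product itself is an open chain, a branched primary amide. C10 and C6 are stereocentres in it, the amide group and the amino group come through untouched, and C8 ends as a methyl group on C6.
B: Now the ring that holds C4 and C12.
A: It is a furan, a ring of five atoms, one of them oxygen. Going round from the oxygen come C4, C9, C3 and C12. C4 bears an amino group, C9 a methyl group, C3 the other amino group and C12 a hydrogen.
B: C4 and C12 each touch the oxygen and have no bond to each other at the start.
A: C4-C12 forms, across the ring. The product is `C[C:9]1=[C:3](N)[C@H:12]2O[C@:4]21N`. The new bond divides the old ring into two fused rings, one of three atoms that contains the oxygen and one of four atoms that is all carbon. C4 and C12 belong to both; C9 and C3 complete the carbon ring.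
B: The double bonds around C9 remain to be placed.
A: C4-C9 drops to a single bond and C3-C12 drops to a single bond, while C3-C9 rises to a double bond. The product is an epoxide fused to a cyclobutene, and the double bond of the cyclobutene lies between the carbon with the methyl group and a carbon with an amino group.
B: Compare the two by their amino groups and their carbon-carbon bonds.
A: In both, the bonds that are made join carbon to carbon, an amino group sits on a reacting carbon, a methyl group sits on another, and a carbon-carbon double bond of the starting material ends as a single bond. The differences are many. The first reaction has a carbonyl group, breaks a carbon-carbon single bond and ends with an open chain. The second reaction has a ring oxygen, keeps every bond between neighbours, and ends with two rings where one ring stood. The first reaction gives a product that holds all atoms of two starting molecules; the second reaction gives an isomer of its starting molecule. Counting what goes in, two molecules go into the first reaction, one into the second reaction; in neither is a hydrogen among the atoms whose bonds form or break.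
B: The hydrogen on C12 stays where it is drawn.
A: All barriers here stand at ωB97M-V/def2-TZVP on geometries from B3LYP-D3(BJ)/def2-SVP in the gas phase; the first reaction's barriers are counted from the separated molecules, the second's from the minimum at the reactant end of the path. A frequency calculation at B3LYP-D3(BJ)/def2-SVP gives the zero-point and thermal terms; the temperature is 298.15 K. The first reaction's barrier in kcal/mol: electronic energy 68.2; with zero-point energy 69.3; enthalpy 68.0; free energy (harmonic, 1 atm) 83.3; free energy (low modes after Grimme, 1 M) 81.0. The second reaction's barrier in kcal/mol: electronic energy 76.0; with zero-point energy 73.7; enthalpy 73.5; free energy (harmonic, 1 atm) 74.0; free energy (low modes after Grimme, 1 M) 73.9.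
B: The amide group and the enamine double bond enter in separate molecules; the furan ring enters alone.
A: From 1 atm to 1 M: the first reaction's free-energy barrier, in which two molecules become one saddle point, falls by 1.9 kcal/mol at 298.15 K (RT ln 24.46); the second reaction's, in which one species goes in, stays as it is. What is left of the last step once the standard state is set aside, -0.4 in the first reaction and -0.1 kcal/mol in the second, is the low modes' treatment after Grimme.
B: Set the addition of the amide beside the rearrangement of the furan ring.
A: With the two-molecule addition next to the one-molecule rearrangement, in electronic energy the second reaction's barrier is the higher by 7.8 kcal/mol; in free energy (low modes after Grimme, 1 M) the first reaction's is, by 7.1 kcal/mol: the order has turned round. Among additions of its own shape, the first reaction's step from enthalpy to free energy (harmonic, 1 atm), +15.3 kcal/mol, lies above the last tenth of the 346 reactions from two molecules, with no hydrogen among the atoms whose bonds form or break, whose changing bonds close a ring of four: median +13.6, first and last tenth +12.3 and +14.9 kcal/mol. For the furan, a single molecule throughout, +0.5 kcal/mol is the second reaction's step from enthalpy to free energy (harmonic, 1 atm); the 9,126 reactions from one molecule have a median of +0.4, with the first tenth at -0.7 and the last at +1.7 kcal/mol: it lies between the two tenths.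
B: C8-C6 and C7-C10 form between two molecules that began apart.
A: Side by side, going from enthalpy to free energy (harmonic, 1 atm) moves the first reaction's barrier by +15.3 and the second reaction's by +0.5 kcal/mol: the first reaction's step is the higher by 14.8 kcal/mol. Enamine and acetamide are one structure at their saddle point. The first reaction: translation +10.8, rotation +5.8, vibrations -1.3 kcal/mol: together the step of +15.3 kcal/mol from enthalpy to free energy (harmonic, 1 atm). The furan is one molecule and still one structure at its saddle point. Of the second reaction's step of +0.5 kcal/mol from enthalpy to free energy (harmonic, 1 atm), translation gives 0.0, rotation 0.0, the vibrations +0.5 kcal/mol. Taking each molecule as a whole body, translation and rotation, the motion of whole molecules, move the first reaction's barrier by +16.6 and the second reaction's by 0.0 kcal/mol: in the first reaction the vibrations give back a part of what the lost motion costs. As in 100 of 100 pairs of this kind, the reaction from two molecules has the higher step from enthalpy to free energy. At the saddle point the two partners are one structure: what were free motions of two whole molecules are vibrations of one; that costs entropy, and so free energy at 298.15 K.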